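Two small molecules go in, and I start with what hangs on the atoms that react: `O=[C:2]=[CH:9]Br.CCOC[CH:8]=[O:7]>>CCOC[C@H:8]1[C@H:9](Br)[C:2](=O)[O:7]1`. On one side stands a bromoketene, `O=[C:2]=[CH:9]Br`. Its central carbon, C2, carries a doubly bonded oxygen and a double bond to C9, and nothing else. C9 carries the bromine and one hydrogen, so the halogen sits directly on a reacting atom. On the other side stands an aldehyde, `CCOC[CH:8]=[O:7]`. Its carbonyl carbon, C8, carries O7, one hydrogen and a methylene group. That methylene holds an ethoxy group, so the ether oxygen stands one carbon away from C8.

Now the product, `CCOC[C@@H:8]1[O:7][C:2](=O)[C@H:9]1Br`. It is a beta-lactone: a four-membered ring of one oxygen and three carbons, with a carbonyl group in the ring. Walk round it: O7 is tied to C2, C2 to C9, C9 to C8, and C8 back to O7. The bromine stays on C9 and the ethoxymethyl side chain stays on C8. C8 and C9 are stereocentres in the product, and neither is one in the starting materials.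

What has to happen to get from one drawing to the other? The aldehyde carbon must bond to the bromine-bearing carbon of the ketene, and the aldehyde oxygen must bond to the central carbon of the ketene. C9-C8 forms as a new bond. C2-O7 forms as a new bond, and that closes the ring. C9-C2 drops to a single bond, and C8-O7 drops to a single bond. Every atom of both partners ends up in the product. What I want from the calculation is the height of the barrier for this one step.

No structure was relaxed in a solvent: each number there rests on single points at the gas-phase geometries and is set against the gas phase; energies are electronic, at B3LYP-D3(BJ)/def2-SVP, the barrier counted from the complex of the two partners; 0.5 kcal/mol or less counts as about the same. The calculation finds a barrier of 20.3 kcal/mol in the gas phase for this step. For acetonitrile, the conductor-like model lowers the barrier by 1.8 kcal/mol; SMD lowers it by 2.6 kcal/mol. For toluene, the conductor-like model lowers the barrier by 0.9 kcal/mol; SMD lowers it by 1.4 kcal/mol. Acetonitrile leaves the barrier 0.9 kcal/mol below where toluene leaves it, both in the conductor-like model. By charge is meant the IAO charge. As drawn, the labelled atoms are C2 and C9 of the ketene and C8 and O7 of the aldehyde, and the bonds that change at them are C9-C8 and C2-O7, which form, and C9-C2 and C8-O7, which drop to single bonds. At the transition state the labelled atoms bear about as much charge, signs aside, as at the reactant end of the path. In every 100 steps computed alike whose labelled atoms bear about as much charge, signs aside, at the transition state, acetonitrile in the conductor-like model lowers the barrier in 51, raises it in 16 and leaves it about the same in 33: this step belongs to the 51 with the lower barrier; in SMD acetonitrile lowers this step's barrier.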